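A: In `C=[C:3](C)[C:6]#N.O[NH2:9]>>C=[CH:3]C.N#[C:6][NH:9]O`, C3-H9 and C6-N9 form while N9-H9 and C3-C6 break: what does this step look like, and what should I allow for on the barrier of a next step of its kind?

B: What changes in this step is this: a carbon-hydrogen bond forms, a carbon-nitrogen bond forms, a carbon-carbon bond breaks and a hydrogen-nitrogen bond breaks; the class of this step holds steps that start from two molecules, taken from a public data set and computed anew, that share one pattern of such changes with it. Of a structure only the changing bonds, and which of them have an atom in common, decide on membership; 10 non-hydrogen atoms is the largest member's size.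

One molecule, `C=[C:3](C)[C:6]#N`, is methacrylonitrile. Its alkene carbon C3 carries a methylene end through the double bond, a methyl group, and C6, the carbon of the cyano group. C6 has a triple bond to its nitrogen atom and a single bond to C3. The partner, `O[NH2:9]`, is hydroxylamine. N9 bears a hydroxy group, H9 and one other hydrogen atom, and it has no bond to carbon. H9 passes from N9 to C3, and C6 passes from C3 to N9. At the saddle point C3, C6, N9 and H9 make up a ring of four atoms. C3 now bears the former H9 where the cyano group stood, giving propene, `C=CC`. N9 now bears the cyano group where H9 stood, next to its hydroxy group and its other hydrogen, giving a cyanamide with a hydroxy group on the amine nitrogen, `N#CNO`.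

The geometries come from B3LYP-D3(BJ)/def2-SVP; the barriers, electronic energies in the gas phase, count from the separated molecules. This step's barrier is 84.6 kcal/mol at B3LYP/def2-SVP and 80.3 kcal/mol at B3LYP-D3(BJ)/def2-SVP: it moves by -4.3 kcal/mol. Eight of ten of the 90 steps of its class computed alike show a move between -7.7 kcal/mol and -4.5 kcal/mol, with a median of -6.2 kcal/mol: this step lies over the upper end of that span. The barrier at B3LYP-D3(BJ)/def2-SVP of a next step computed alike is estimated by its barrier at B3LYP/def2-SVP with the class's median added, give or take 1.7 kcal/mol: it held in eight of ten or more of these steps. If nothing is added, this step's barrier at B3LYP/def2-SVP is 4.3 kcal/mol off the one at B3LYP-D3(BJ)/def2-SVP; adding the median gives 78.4 kcal/mol and leaves 1.9 kcal/mol: outside the allowance. The 90 steps counted include this step.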